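`CCC[CH2:5][OH:4].Fc1cccc([N:2]=[CH2:1])c1`

H5-C1 and H4-N2 have to form, and H5-C5 and O4-H4 have to break, in `CCC[CH2:5][OH:4].Fc1cccc([N:2]=[CH2:1])c1>>CCC[CH:5]=[O:4].Fc1cccc([NH:2][CH3:1])c1`. The step drawn here, read from left to right, is an uncatalysed transfer of two hydrogens from an alcohol to an imine. Take the drawing atom by atom and trust nothing else yet. On the left, C5 carries O4 and H5 and ends a chain of four carbons, and O4 carries H4. On the right, C1 is the methylene end of the imine, joined to N2 by a double bond, and N2 stands on a benzene ring with a fluorine in the meta position. So the two hydrogens cross between the molecules: H5 goes from C5 to C1, and H4 goes from O4 to N2. H5 is bonded to carbon on both sides of the arrow, whereas H4 exchanges oxygen for nitrogen. As drawn, C5-O4 rises to a double bond and C1-N2 drops to a single bond.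

The drawing says which bonds change and stops there. Each claim about this transfer needs a length and an order for the changing bonds at a named place on the path, and an energy beside them. The bond orders are of Wiberg's kind, in the IAO basis. Unless something else is named, an energy here is an electronic energy at B3LYP-D3(BJ)/def2-SVP in the gas phase and a barrier is counted from the complex of the two partners.

Where do H4 and H5 stand on the climb? 26% of the way along the stretch of the path in which the bonds change, the electronic energy at B3LYP-D3(BJ)/def2-SVP in the gas phase lies 15.4 kcal/mol above the complex of the two partners; H5-C1 measures 1.74 Å (bond order 0.10), H4-N2 measures 1.54 Å (0.18), H5-C5 measures 1.12 Å (0.84), O4-H4 measures 1.00 Å (0.69).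

Where does the transition state lie? The transition state lies at 53% of the stretch of the path in which the bonds change.

And how high is it? The calculation gives a barrier of 26.1 kcal/mol in electronic energy above the complex of the two partners at B3LYP-D3(BJ)/def2-SVP in the gas phase. Beside it stands a barrier of 32.7 kcal/mol in electronic energy above the complex of the two partners at ωB97M-V/def2-TZVP//B3LYP-D3(BJ)/def2-SVP in the gas phase.

Is that transition state early or late? Early or late is judged here by the bond orders: on average the four forming and breaking bonds have come 47% of their way at the transition state (early under 40%, late over 60%), which makes it central; the place on the way, in per cent of the stretch, is a second measure. The path has a single stage.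

The two bonds drawn on the left remain to be checked, O4-H4 and H5-C5. How much of them is left beyond the transition state? 77% of the way along the stretch of the path in which the bonds change, the electronic energy at B3LYP-D3(BJ)/def2-SVP in the gas phase lies 11.7 kcal/mol above the complex of the two partners; H5-C1 measures 1.16 Å (bond order 0.78), H4-N2 measures 1.04 Å (0.76), H5-C5 measures 1.63 Å (0.16), O4-H4 measures 1.52 Å (0.13).

From the point at 77% of that stretch the energy has 25.8 kcal/mol yet to fall to the minimum at the product end of the path. For the step as drawn, the calculation finds a reaction energy that comes to -14.1 kcal/mol in electronic energy between the minima at the two ends of the path at B3LYP-D3(BJ)/def2-SVP in the gas phase.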